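The bonds to make and break, one new and two lost, carry labels on their heavy atoms in this drawing: `CC[C:4](CCC#N)([CH2:3]C)[S@@:5](C)=[O:8]>>CC/[C:4](CCC#N)=[CH:3]/C.C[S:5][OH:8]`. As drawn, from left to right, this step is a sulfoxide syn elimination. H3-O8 is the new bond on the product side. H3-C3 and C4-S5 are the bonds that are gone. On the left stands a single molecule, the sulfoxide. Its sulfur, S5, carries a methyl group and the oxygen O8, and it is joined to C4. C4 has no hydrogen: its four bonds go to S5, to C3, to an ethyl group and to a two-carbon chain that ends in a cyano group. C3 is a methylene carbon bearing a methyl group, and H3 is one of its two hydrogens. On the right stand two molecules. One is the alkene `C/[CH:3]=[C:4](/CC)CCC#N`, where C3-C4 rises to a double bond. In it C3 bears a methyl group and one hydrogen, and C4 bears an ethyl group and the cyano chain. The other is `C[S:5][OH:8]`, a small molecule in which S5 bears a methyl group and O8, and O8 carries the former H3. The sulfur-oxygen bond, drawn double in the sulfoxide, is drawn single in this molecule. Electronic energies in the gas phase are used throughout; the two levels differ in how the energy is computed, not in the structures: the geometries are those of B3LYP-D3(BJ)/def2-SVP; reaction energies are differences between the separate, relaxed molecules of the two sides. This step's reaction energy reads 10.5 kcal/mol at B3LYP-D3(BJ)/def2-SVP and 15.9 kcal/mol at ωB97M-V/def2-TZVP; the shift is +5.4 kcal/mol. Within the class, over 121 counted steps, shifts run from +4.6 kcal/mol to +7.3 kcal/mol in eight cases of ten, with a median of +6.0 kcal/mol; this step, not one of those counted, lies inside that span. As to a further step of the class, add 6.0 kcal/mol to the value at B3LYP-D3(BJ)/def2-SVP, and the result estimates that step's reaction energy at ωB97M-V/def2-TZVP, with a margin of 1.4 kcal/mol, that span's farthest reach from its median; what the margin covers is the shift's spread among the counted steps, not the error of either level. This step by the rule: 10.5 kcal/mol plus 6.0 kcal/mol comes to 16.5 kcal/mol, against 15.9 kcal/mol at ωB97M-V/def2-TZVP, a gap of 0.6 kcal/mol, inside the margin; if the 6.0 kcal/mol is left out, the gap comes to 5.4 kcal/mol.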